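The bonds to make in `[F:9][C:5][F:7].Fc1ccc([C:4]#[C:8]c2ccccc2)cc1>>Fc1ccc([C:4]2=[C:8](c3ccccc3)[C@@:5]2([F:9])[F:7])cc1` are C5-C4 and C5-C8, and no bond has to break outright. As drawn, C5 is a carbon with two fluorines, F9 and F7, and only two bonds, so it is a carbene, and it needs two new bonds to reach four. Its partner is an alkyne: C4 carries the fluorophenyl group, with the ring fluorine para to the triple bond, and C8 carries the phenyl group. Each of these two carbons starts with four bonds drawn, three to the other alkyne carbon and one to its aryl group. Each has to take on a bond to C5 and still end with four. The way to do that is for the triple bond between them to give up one of its three bonds. In the product, C4-C8 is drawn as a double bond, and C5 is bonded to both of its ends. That makes a cyclopropene: a three-membered ring with a double bond in it and two fluorines on its one saturated carbon. The two aryl groups differ, yet one product comes out, with C5 bonded to C4 and to C8 alike. C5 keeps both F9 and F7 as drawn, and with two fluorines on it, C5 is no stereocentre. All the atoms of the two partners end up in the one product, with nothing left over. The practical question for anyone planning this addition is how high its barrier is.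

No structure was relaxed in a solvent: each number there rests on single points at the gas-phase geometries and is set against the gas phase; energies are electronic, at B3LYP-D3(BJ)/def2-SVP, the barrier counted from the complex of the two partners; 0.5 kcal/mol or less counts as about the same. The step in question is the one that makes C5-C4 and C5-C8. The calculation gives this addition a barrier of 5.6 kcal/mol in the gas phase. With the conductor-like model, acetonitrile leaves the barrier unchanged to the tenth of a kcal/mol; toluene leaves it unchanged to the tenth of a kcal/mol: both count as about the same as in the gas phase. With SMD, acetonitrile lowers the barrier by 0.3 kcal/mol; toluene lowers it by 0.5 kcal/mol: both count as about the same as in the gas phase. Which of the two continuum models is used, the conductor-like one or SMD, moves the barrier by no more than 0.5 kcal/mol for either solvent. By charge is meant the IAO charge. C5 is the carbene carbon that carries F9 and F7, C4 is the alkyne carbon with the fluorophenyl group, C8 is the alkyne carbon with the phenyl group, and at these atoms C5-C4 and C5-C8 form and the C4-C8 triple bond is drawn as a double bond in the product. The labelled atoms bear about as much charge, whatever its sign, at the transition state as at the reactant end of the path. Of every 100 steps computed alike whose labelled atoms bear about as much charge, signs aside, at the transition state, acetonitrile in the conductor-like model lowers the barrier in 46, leaves it about the same in 36 and raises it in 18: this step is one of the 36 with about the same barrier; in SMD acetonitrile leaves this step's barrier about the same.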